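`c1ccc(O[C:7]2=[CH:5][CH2:8][S:9][CH:1]=[CH:3]2)cc1`

The phenoxy group sits on C7, the one ring carbon with no hydrogen, in this step: `c1ccc(O[C:7]2=[CH:5][CH2:8][S:9][CH:1]=[CH:3]2)cc1>>c1ccc(O/[C:7](=[CH:3]/[CH:1]=[S:9])[CH:5]=[CH2:8])cc1`. The step drawn here, read from left to right, is a six-electron ring opening of a 2H-thiopyran, in which the bond from sulfur to the saturated ring carbon breaks, to an open-chain thiocarbonyl compound with a cis middle double bond. The ring has six atoms, five carbons and S9. C8 is the methylene between S9 and C5, and S9 bears no group beyond its two ring bonds. C5, C3 and C1 each carry one hydrogen, and the two ring double bonds lie between C7 and C5 and between C3 and C1. S9-C8 breaks, which opens the ring. S9-C1 rises to a double bond, giving a terminal sulfur on C1, now the thiocarbonyl carbon. C8-C5 rises to a double bond, and C8 is now the methylene end of a vinyl group on C7. C5-C7 drops to a single bond. C3-C1 drops to a single bond. C7-C3 rises to a double bond, and C7 now bears the phenoxy group and the vinyl group. Barriers from the reactant at its lowest located minimum, in electronic energy, in the gas phase, on geometries optimised at B3LYP-D3(BJ)/def2-SVP. This step's barrier is 20.5 kcal/mol at B3LYP-D3(BJ)/def2-SVP and 28.5 kcal/mol at ωB97M-V/def2-TZVP: it moves by +8.0 kcal/mol. Among the 290 steps of its class computed alike the median move is +8.0 kcal/mol; between +7.2 kcal/mol and +8.5 kcal/mol lie eight of ten: this step lies inside that span. For a next step computed alike expect the barrier at ωB97M-V/def2-TZVP within 0.8 kcal/mol of its barrier at B3LYP-D3(BJ)/def2-SVP plus the class's median: in the class itself that held for eight of ten or more of the steps. Left as they are, this step's two barriers are 8.0 kcal/mol apart; once the median is added the distance is 0.0 kcal/mol (the sum: 28.5 kcal/mol): within the allowance. This step is one of the 290 steps counted.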